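At the reactant end of the path stand two separate molecules, `[CH2-]/[N+](C)=C\C` and `CC(C)=COC(F)(F)F`, and the reaction as drawn is `C/[N+:2]([CH2-:6])=[CH:4]/C.C[C:9](C)=[CH:8]OC(F)(F)F>>C[N:2]1[CH2:6][C:9](C)(C)[C@H:8](OC(F)(F)F)[C@H:4]1C`. The step drawn here, read from left to right, is a 1,3-dipolar cycloaddition of an azomethine ylide to an alkene.

In the ylide, N2 carries a positive formal charge; it holds a methyl group, is double-bonded to C4 and is single-bonded to C6. C4 bears a methyl group and one hydrogen, and C6 is a methylene end with a negative formal charge. In the alkene, C8 and C9 share a double bond. C9 bears two methyl groups, while C8 bears one hydrogen and the trifluoromethoxy group, attached through its oxygen. Neither molecule contains a ring.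

In the product, N2, C6, C9, C8 and C4 make up a ring of five atoms. Two bonds form, C4-C8 and C6-C9, so C4 pairs with the alkene carbon that bears the oxygen, and C6 pairs with the alkene carbon that bears the two methyl groups. C4-N2 drops to a single bond, and C8-C9 drops to a single bond. N2 holds its methyl group and single bonds to C4 and C6, and the formal charges on N2 and C6 are gone. C4 keeps its methyl group, C9 keeps both of its methyl groups, and C8 keeps the trifluoromethoxy group.

The energies in this account follow one convention: unless something else is named, barriers are counted from the complex of the two partners and given in electronic energy, in the gas phase, at B3LYP-D3(BJ)/def2-SVP. For the bonds, bond orders are Wiberg bond orders in the IAO basis and charges are IAO charges. The atoms to watch are the pairs C4 with C8 and C6 with C9. 3% of the way along the stretch of the path in which the bonds change, the electronic energy at B3LYP-D3(BJ)/def2-SVP in the gas phase lies 4.5 kcal/mol above the complex of the two partners; C4-C8 measures 2.77 Å (bond order 0.06), C6-C9 measures 2.89 Å (0.06).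

Where does the transition state lie? The transition state lies at 39% of the stretch of the path in which the bonds change. There the reacting atoms form a ring of five atoms, and the shape is endo, the reference group being the trifluoromethoxy group. How high is this structure? In the calculation the climb to it comes out as an 8.6 kcal/mol barrier above the complex of the two partners, in electronic energy at B3LYP-D3(BJ)/def2-SVP in the gas phase. Beside it stands a 10.2 kcal/mol barrier above the complex of the two partners, in electronic energy at ωB97M-V/def2-TZVP//B3LYP-D3(BJ)/def2-SVP in the gas phase.

How far have the forming bonds come at this structure? Early or late is judged here by the bond orders: on average the two forming bonds have come 27% of their way at the transition state (early under 40%, late over 60%), which makes it early; the place on the way, in per cent of the stretch, is a second measure. Do the two new bonds change together or one after the other? Along the path C4-C8 and C6-C9 change together. The path has a single stage. Which place on the stretch marks the midpoint of the change in C4-C8 and in C6-C9? C4-C8 reaches half of its change at 55% of the stretch of the path in which the bonds change, and C6-C9 reaches half of its change at 55% of that stretch.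

Back to the atom pairs C4 with C8 and C6 with C9. 73% of the way along the stretch of the path in which the bonds change, the electronic energy at B3LYP-D3(BJ)/def2-SVP in the gas phase lies 9.5 kcal/mol below the complex of the two partners; C4-C8 measures 1.98 Å (bond order 0.73), C6-C9 measures 2.04 Å (0.72). From the point at 73% of that stretch the energy has 42.9 kcal/mol yet to fall to the minimum at the product end of the path. The step has a reaction energy that comes to -52.4 kcal/mol between the minima at the two ends of the path, in electronic energy at B3LYP-D3(BJ)/def2-SVP in the gas phase. On the same geometries the more reliable ωB97M-V/def2-TZVP gives this step a reaction energy of -60.3 kcal/mol.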